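`C[C:2](C)([NH2:6])[C@@H:5](N)[C:8](=O)O`

Two methyl groups and the amino group N6 sit on the quaternary carbon C2, and its neighbour C5 carries a hydrogen, a second amino group and the carboxylic acid carbon C8: `C[C:2](C)([NH2:6])[C@@H:5](N)[C:8](=O)O>>C[C:2](C)=[CH:5]N.O=[C:8](O)[NH2:6]`. In this step, as in every member of its class, a carbon-nitrogen bond forms, a carbon-carbon bond breaks, a carbon-nitrogen bond breaks and a carbon-carbon single bond becomes a double bond; the members are steps that start from one molecule, all from two public data sets and recomputed here. In the steps of one class the same bonds change and the same ones share an atom; the members have at most 10 non-hydrogen atoms. The starting molecule is a diamino carboxylic acid with no ring, and N6 and C8 are attached to neighbouring carbons, so the path from N6 to C8 runs through C2 and C5. One molecule splits into two in this step. C8-N6 forms, and the carboxyl carbon takes over the amino group from C2. C5-C8 breaks, which parts the carboxyl carbon from the carbon skeleton, and C2-N6 breaks in the same step. C2-C5 rises to a double bond. At the saddle point the reacting atoms C2, C5, C8 and N6 form a ring of four atoms. One product is an enamine: its new double bond carries the two methyl groups at C2 and a hydrogen and the remaining amino group at C5, where the stereocentre of the starting acid is gone. The other is carbamic acid, in which C8 now bears N6 beside its carbonyl oxygen and hydroxyl group. Gas phase, electronic energies, barriers from the minimum at the reactant end of the path; the geometries come from B3LYP-D3(BJ)/def2-SVP. This step's barrier reads 60.9 kcal/mol at M06-2X/def2-TZVP and 59.7 kcal/mol at ωB97M-V/def2-TZVP, a move by -1.2 kcal/mol. That move has a median of +0.1 kcal/mol in its class (419 steps computed alike) and runs from -1.2 kcal/mol to +1.2 kcal/mol in eight of ten: this step lies at the lower edge of that span. In the median the class hardly moves, by +0.1 kcal/mol: what matters is the allowance; what carries over to a next step computed alike is the barrier at M06-2X/def2-TZVP plus the class's median, with an allowance of 1.3 kcal/mol, as an estimate of the barrier at ωB97M-V/def2-TZVP: the sum lay that near in eight of ten or more of the steps counted. Left as it stands, this step's 60.9 kcal/mol at M06-2X/def2-TZVP lies 1.2 kcal/mol from its barrier at ωB97M-V/def2-TZVP; adding the median gives 61.0 kcal/mol and leaves 1.3 kcal/mol: within the allowance; on this step the median added makes the miss larger, not smaller. The 419 steps counted include this step.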